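Student: In this ylide, which hydrogen changes its place, where does it end up, and which bonds change with it?

Tutor: Start with the groups that the drawing puts at the reacting atoms, a methyl carbon at one end and a carbon bearing a fluorophenyl ring at the other: `C[C:3]([CH3:7])=[C:4](C)[CH-:8][N+:1]#[C:6]c1cccc(F)c1>>C[C:3](=[CH2:7])/[C:4](C)=[CH:8]\[N:1]=[CH:6]\c1cccc(F)c1`.

The step drawn here, read from left to right, is a [1,6] shift of hydrogen from a methyl group, cis to the dipole on the far carbon of the vinyl group, to the nitrile carbon of a C-vinyl nitrile ylide, giving a 2-azatriene.

In the reactant, C6 carries a phenyl ring with fluorine at a meta position, and a triple bond joins C6 to N1, which bears the formal positive charge. N1 is bonded to C8, which holds one hydrogen and the formal negative charge. C8 is joined to C4, and C4 bears a methyl group of its own. A double bond links C4 to C3. C3 holds two methyl groups: an unlabelled one and the one whose carbon is C7, with H7 among its three hydrogens.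

H7 passes from C7 to C6: the H7-C7 bond breaks and the H7-C6 bond forms. C7-C3 rises to a double bond, which leaves C7 as a methylene end. C3-C4 drops to a single bond, and C4-C8 rises to a double bond. The triple bond at N1 is drawn as a double bond in the product, where C6 carries the former H7 and the ring. The product has no formal charge on any atom, and its three double bonds lie along the chain of atoms from C7 to C6.

Every barrier is taken from the reactant at its lowest located minimum; all barriers rest on electronic energies from B3LYP-D3(BJ)/def2-SVP; a solvent model enters by single points alone, on the geometries optimised in the gas phase. For this step the calculation gives a barrier of 12.6 kcal/mol in a conductor-like polarizable continuum model of acetonitrile and of 13.3 kcal/mol in the SMD (solvation model based on density) continuum model of acetonitrile, a shift of +0.7 kcal/mol with the change of model. Taking the 166 counted steps of the class together, eight of ten shifts lie from +0.5 kcal/mol to +0.8 kcal/mol, around a median of +0.6 kcal/mol; this step is one of the counted; it lies within that span. With a further step of the class in view, to get the barrier in the SMD model of acetonitrile, add 0.6 kcal/mol to the one in the conductor-like model of acetonitrile; the margin that goes with the estimate is 0.2 kcal/mol, the span's greatest distance from the median; the margin speaks of the shift alone and leaves open whether either model is right. Carried out on this step, the rule gives 12.6 kcal/mol plus 0.6 kcal/mol, that is 13.2 kcal/mol; computed in the SMD model of acetonitrile, the barrier is 13.3 kcal/mol; the gap, 0.1 kcal/mol, lies inside the margin; with nothing added the gap would be 0.7 kcal/mol.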